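`Cc1nc[c:8]([S:5]c2n(C)ccn2)[c:2](-[c:4]2[c:1](ccc[cH:10]2)[OH:3])[n:9]1`

The bond C2-C4 is the part that moves, the link between a pyrimidine ring and a phenol ring in `Cc1nc[c:8]([S:5]c2n(C)ccn2)[c:2](-[c:4]2[c:1](ccc[cH:10]2)[OH:3])[n:9]1`. The pyrimidine also bears a methyl group, and S5 joins C8 to an imidazole ring with a methyl group on nitrogen. The step is the passage of two linked aromatic rings through a common plane. Of the four atoms beside the axis, C1 bears a hydroxy group, C10 bears a hydrogen, C8 bears a sulfur substituent and N9 is bare. Both energies and geometries stem from OrbMol v2, which is a neural network potential. In the flat form C8 lines up with C10, and N9 with C1. Only this passage was computed, not the one that brings C8 past C1.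

The forecaster saw two influences competing on this bond. On one side, the hydroxy group on C1 was judged able to pass its hydrogen H3 to ring nitrogen N9, closing a six-membered hydrogen-bonded ring, and this strong contact, together with conjugation between the rings, seemed to pull the system toward flatness. On the other side, the sulfur on C8 was seen pressing against H10 on C10 in the flat form, a real clash but a soft one, since only a hydrogen met the sulfur. The forecaster added that the sulfur could bend outward a little and that its imidazole ring could stand roughly perpendicular to the pyrimidine, keeping its bulk out of the way. The starting form was therefore pictured as keeping the hydrogen bond, with a moderate twist to relieve the pressure between sulfur and hydrogen. Crossing the plane, in this reading, kept the hydrogen bond intact, even shortened it, and gained conjugation, leaving the compression at H10 and some in-plane splaying of angles as the only real cost. The motion was accordingly taken for a shallow double well between mirror-like twisted forms rather than a true hindered rotation, with a small barrier.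

The calculation then followed the whole passage from one minimum to the other. The potential stands in for ωB97M-V/def2-TZVPD. The angle between the two ring planes is about 35° in the starting form, 6° at the top of the barrier and about 35° in the final form. The forecast of 27° for the twist at the start was about 8° too narrow. At the top of the barrier the torsion angle C8-C2-C4-C1 comes to 174°. The contacts read as follows. On the edge where C8 faces C10, the closest contact at the top of the barrier is S5···H10 at 2.37 Å. On the edge where N9 faces C1, the closest contact at the top of the barrier is N9···H3 at 1.64 Å. The bond and its angle come next. At the top of the barrier C2-C4 is 1.49 Å; it is 1.48 Å in the starting form and 1.48 Å in the final form. In the starting form the angle C2-C4-C1 is 120°, at the top of the barrier 121°, in the final form 120°. C8-S5 turns as well on the way, and a turn about C1-O3 comes with the motion. The energy profile remains. Gas-phase electronic energy is meant, counted from the starting form. The passage runs over a saddle point 3.7 kcal/mol above the start. The path began from one starting conformer. The second minimum sits 2.4 kcal/mol above the first. The final form then faces a return barrier of 1.3 kcal/mol. The guess for the barrier, 1.3 kcal/mol, came out 2.4 kcal/mol too low.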